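On the board we have `N#CC[CH:9]=[CH2:3].CC(C)[C:1](=[O:2])[O:5][OH:4]>>N#CC[C@@H:9]1[CH2:3][O:4]1.CC(C)[C:1]([OH:2])=[O:5]`. Let us go through the bonds one by one. C3-O4 forms and C9-O4 forms, so O4 ends up on both carbons of the old double bond, and C3, C9 and O4 close a ring. O4-O5 breaks. O4-H4 breaks and H4-O2 forms, so H4 passes from O4 to O2. That makes three bonds that form and two that break. Meanwhile C3-C9 drops to a single bond, C1-O2 drops to a single bond, and O5-C1 rises to a double bond. As drawn, from left to right, this step is an epoxidation of an alkene by a peracid (the Prilezhaev reaction).

We have one set of geometries to work with. The saddle point and the minima on both sides are optimised at B3LYP-D3(BJ)/def2-SVP, and every other level on our board is a single point on those geometries. What does a change of basis set do to the barrier of this one saddle point? What does a change of functional do to it? And how high is the barrier at each level?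

We fix our terms: what follows is electronic energy at B3LYP-D3(BJ)/def2-SVP in the gas phase, with each barrier counted from the separated molecules, wherever nothing else is named. Let us change the basis set alone. From B3LYP-D3(BJ)/def2-SVP to B3LYP-D3(BJ)/def2-TZVP//B3LYP-D3(BJ)/def2-SVP the barrier, counted from the separated molecules, rises by 1.9 kcal/mol; both barriers are in electronic energy in the gas phase. Now we return to the basis set of the geometry's own level and change the functional alone. From B3LYP-D3(BJ)/def2-SVP to ωB97X-D/def2-SVP//B3LYP-D3(BJ)/def2-SVP the barrier, counted from the separated molecules, rises by 10.1 kcal/mol; both barriers are in electronic energy in the gas phase.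

Now the barriers themselves. With the saddle point and the minima on both sides kept as optimised at B3LYP-D3(BJ)/def2-SVP, the barrier in electronic energy above the separated molecules in the gas phase comes to 15.7 kcal/mol at B3LYP-D3(BJ)/def2-SVP, 17.6 kcal/mol at B3LYP-D3(BJ)/def2-TZVP and 25.8 kcal/mol at ωB97X-D/def2-SVP.

One more line goes on the board, for the two sides of the step as separate molecules. At the geometry's own level the calculation gives a reaction energy of -47.3 kcal/mol between the separate, relaxed molecules of the two sides, in electronic energy at B3LYP-D3(BJ)/def2-SVP in the gas phase. With the change of basis set we write down a reaction energy of -44.4 kcal/mol between the separate, relaxed molecules of the two sides, in electronic energy at B3LYP-D3(BJ)/def2-TZVP//B3LYP-D3(BJ)/def2-SVP in the gas phase. With the change of functional our last entry is a reaction energy of -53.0 kcal/mol between the separate, relaxed molecules of the two sides, in electronic energy at ωB97X-D/def2-SVP//B3LYP-D3(BJ)/def2-SVP in the gas phase.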